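`COC(=O)[N-:2][N+:3](C)=[CH2:5].COC[C:9]#[CH:1]>>COC[C:9]1=[CH:1][CH2:5][N:3](C)[N:2]1C(=O)OC`

`COC(=O)[N-:2][N+:3](C)=[CH2:5].c1csc([C:9]#[CH:1])c1>>COC(=O)[N:2]1[N:3](C)[CH2:5][CH:1]=[C:9]1c1cccs1`

Taken from left to right as drawn, each of the two reactions is a 1,3-dipolar cycloaddition of an azomethine imine to an alkyne.

The methoxymethyl member and the 2-thienyl member start from one and the same azomethine imine: the methylene carbon C5 is doubly bonded to N3, which bears a methyl group and a positive formal charge, and N3 is joined to N2, which bears a negative formal charge and a methyl ester group. Its partner on the left-hand side of each reaction is a terminal alkyne, in which C1 carries hydrogen and is triply bonded to C9. The right-hand side of each reaction is a single molecule that contains a five-membered ring. In both members C5-C1 forms and N2-C9 forms, and these two new bonds link the two molecules of the left-hand side. C5-N3 drops to a single bond, and C1-C9 drops from a triple to a double bond. The ring consists of N2, N3, C5, C1 and C9, and the formal charges on N2 and N3 are gone.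

The one group that is changed stands on C9. In the methoxymethyl member it is the methoxymethyl group, joined through its methylene carbon; in the 2-thienyl member it is the 2-thienyl group, joined through the ring carbon next to sulfur. On the left-hand side this group is bonded to the alkyne carbon C9. On the right-hand side it is bonded to the ring atom C9, which is doubly bonded to C1 and singly bonded to N2. On both sides it sits directly on an atom whose bonds change.

The same structures, optimised at B3LYP-D3(BJ)/def2-SVP, are used for both kinds of energy, and the harmonic frequencies come from that level; for both members the reaction energy is taken between the separate, relaxed molecules of the two sides, right-hand side less left-hand side; two reaction energies within 1.0 kcal/mol of each other are too close to call; otherwise the more negative one is named as the lower; what is compared throughout is the reaction energy at B3LYP-D3(BJ)/def2-SVP in the gas phase; in the free energies the temperature is 298.15 K and each molecule is an ideal gas at 1 atm; where two molecules become one, the free motion of two is traded for vibration in one, and the entropy so lost puts the reaction energy in free energy above the electronic one.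

In electronic energy the methoxymethyl member shows a reaction energy of -70.1 kcal/mol, the 2-thienyl member one of -65.3 kcal/mol: a difference of 4.8 kcal/mol, and the methoxymethyl member lies lower.

The methoxymethyl member's reaction energy in free energy amounts to -52.3 kcal/mol, the 2-thienyl member's to -47.6 kcal/mol: a difference of 4.7 kcal/mol, and the methoxymethyl member lies lower.

Run the 2-thienyl member's reaction forwards and the methoxymethyl member's backwards, on paper: the energy of that exchange is the 2-thienyl member's reaction energy less the methoxymethyl member's.

From electronic energy to free energy, +17.8 kcal/mol is the shift of the methoxymethyl member's reaction energy and +17.7 kcal/mol that of the 2-thienyl member's; the difference between the two changes by 0.1 kcal/mol, from +4.8 kcal/mol to +4.7 kcal/mol.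

For 263 counted pairs from 257 reactions of the class, signs aside, the median is 18.0 kcal/mol for a reaction energy's shift and 0.5 kcal/mol for a difference's change, and 1.0 kcal/mol bounds the change in eight pairs out of ten; for the 197 pairs that can be ranked in electronic energy, the ranking in free energy is the same in 194, reversed in none and too close to call in 3; the pairs counted for the class include this pair.

Given a further pair from this class, take the difference as it stands in electronic energy and use that value in free energy: eight pairs out of ten stay within 1.0 kcal/mol; the lower member stays the lower in 194 of 197 pairs that can be ranked; a difference changes by 0.5 kcal/mol in the median, a reaction energy on its own shifts by 18.0 kcal/mol: at least twice as much; what is measured is the change of the kind of energy, not the error of the harmonic treatment.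

In this pair the difference changes by 0.1 kcal/mol, within the rule's 1.0 kcal/mol; in electronic energy as in free energy, the lower reaction energy belongs to the methoxymethyl member.

How often such an estimate holds was counted on some computed cases of the class; for further cases it may hold less often.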